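Start with what the drawing gives you: `O=[C:5]=[C:4](Cl)Cl.FC(F)C[C:3]#[CH:9]>>O=[C:5]1[C:4](Cl)(Cl)[C:3](CC(F)F)=[CH:9]1`. Take the left-hand molecule. C5 carries the oxygen and is double-bonded to C4, and C4 carries two chlorine atoms. Now take the other molecule. C3 and C9 are joined by a triple bond. C9 is the terminal carbon and carries a hydrogen, while C3 carries a methylene group, and that methylene leads on to a carbon with two fluorine atoms. Partner A is `O=[C:5]=[C:4](Cl)Cl`, which bears C4 and C5, and partner B is `[CH:9]#[C:3]CC(F)F`, which bears C3 and C9. The step drawn here, read from left to right, is a [2+2] cycloaddition of a ketene with an alkyne to a cyclobutenone.

What has to happen? Two bonds form, C4-C3 and C5-C9. The product, as drawn, holds a four-membered ring. C4-C5 drops to a single bond. C9-C3 is triple on the left and double in the product. That leaves you with some open questions. Do the two new bonds form at one moment, or one after the other? Which partner gives electrons to the other? What does it cost to bend each partner into shape? And how high is the climb?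

Begin at the saddle point, where the optimised structure has C4-C3 at 2.83 Å and C5-C9 at 1.81 Å at the transition state. You also want these distances in terms of bonding, and by bond order is meant the Wiberg bond order in the IAO basis, by charge the IAO charge, at B3LYP-D3(BJ)/def2-SVP. How far has each new bond come? C4-C3 has covered 10% of the way to its product bond order at the transition state, and C5-C9 has covered 47% of the way to its product bond order. Now look at the motion across the saddle point: it has a single imaginary frequency of 309i cm-1, and of the stretching of the two forming bonds in the imaginary mode, C5-C9 makes up 97%. What about the sequence along the path? Along the path C5-C9 changes before C4-C3, and the path runs in two stages through a single transition state, with no minimum between them. Where does the transition state lie between the two ends? The transition state is early.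

Which partner gives electrons? Partner B has given up 0.28 e of charge at the transition state. Turn to the orbitals of the separate molecules, and the gap from the HOMO of partner B to the LUMO of partner A at B3LYP-D3(BJ)/def2-SVP, 5.2 eV, is smaller than the gap from the HOMO of partner A to the LUMO of partner B at B3LYP-D3(BJ)/def2-SVP, 7.2 eV.

So how high is the climb? Here the level is ωB97M-V/def2-TZVP//B3LYP-D3(BJ)/def2-SVP in the gas phase, energies are told in electronic energy and a barrier is measured from the separated molecules, save where something else is named. The calculation gives a 16.4 kcal/mol barrier at ωB97M-V/def2-TZVP//B3LYP-D3(BJ)/def2-SVP in the gas phase, in electronic energy, above the separated molecules. And what does the bending cost? For that question you split the barrier into its parts: the 24.0 kcal/mol of electronic energy to distort partner A, the 4.9 kcal/mol of electronic energy to distort partner B and the electronic interaction energy of -19.1 kcal/mol between them add up to the barrier of 9.8 kcal/mol in electronic energy above the separated molecules at B3LYP-D3(BJ)/def2-SVP in the gas phase. Where does the step end, once the ring has closed? It ends with a -56.6 kcal/mol reaction energy at ωB97M-V/def2-TZVP//B3LYP-D3(BJ)/def2-SVP in the gas phase, in electronic energy, between the separate, relaxed molecules of the two sides.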